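`N#C[C:5]#[N+:2][O-:3].C/[CH:1]=[CH:8]\C#N>>C[C@@H:1]1[O:3][N:2]=[C:5](C#N)[C@@H:8]1C#N`

`N#C[C:5]#[N+:2][O-:3].CO/[CH:8]=[CH:1]\C>>CO[C@@H:8]1[C:5](C#N)=[N:2][O:3][C@@H:1]1C`

The two reactions drawn here belong to one class: read from left to right, each is a 1,3-dipolar cycloaddition of a nitrile oxide to an alkene.

The nitrile oxide is the same molecule in the cyano member and the methoxy member: a chain of C5, N2 and O3, with a triple bond C5-N2, a positive formal charge on N2, a negative formal charge on O3 and a cyano group on C5. The alkene of each member has the double bond C8-C1. C1 carries a methyl group and a hydrogen, C8 carries a hydrogen and the changed group, and the methyl group and the changed group are drawn on the same side of the double bond. The bond changes are the same in both reactions: two bonds form, C5-C8 and O3-C1, C8-C1 drops to a single bond, and C5-N2 drops to a double bond. As drawn, no bond breaks. The one group that is changed stands on C8: a cyano group, joined through its carbon, in the cyano member, and a methoxy group, joined through its oxygen, in the methoxy member. C8 gains a bond in the reaction, and the changed group therefore sits directly on a reacting atom. Each product is a ring of five atoms, running O3, N2, C5, C8, C1, and its formal charges are gone. The product of the cyano member carries cyano groups on C5 and C8, and that of the methoxy member carries a cyano group on C5 and a methoxy group on C8, each with the methyl group on C1.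

Both members' barriers are counted from the separated molecules; no lower barrier is named where the two lie within 1.0 kcal/mol; the geometries come from the gas phase for both media; electronic energy and the level B3LYP-D3(BJ)/def2-SVP apply to every barrier here. In the gas phase, the cyano member has a barrier of 12.2 kcal/mol and the methoxy member one of 9.6 kcal/mol: the two lie 2.6 kcal/mol apart, and the methoxy member has the lower barrier. The cyano member comes to a barrier of 12.8 kcal/mol in a conductor-like polarizable continuum model of acetonitrile, the methoxy member to one of 10.3 kcal/mol: the methoxy member has the lower barrier, by 2.5 kcal/mol. Between the gas phase and the conductor-like model of acetonitrile the two barriers move by +0.6 kcal/mol (the cyano member) and +0.7 kcal/mol (the methoxy member); with its sign, as the methoxy member's barrier less the cyano member's, the gap reads -2.6 kcal/mol and then -2.5 kcal/mol: a move of 0.1 kcal/mol. Among 781 counted pairs that 884 reactions of the class form, the median size of a barrier's move is 1.6 kcal/mol, that of a gap's move 0.3 kcal/mol; 0.7 kcal/mol or less is the move of eight gaps in ten; among the 445 pairs with a called gap in the gas phase the order is the same in the conductor-like model of acetonitrile for 388, the other way round for 1 and too close to call for 56; the count takes in this pair too. As for a further pair of this class, carry the gap over from the gas phase to the conductor-like model of acetonitrile unchanged and allow 0.7 kcal/mol, which covers eight cases of ten; against a gap's 0.3 kcal/mol, a barrier's own median move is 1.6 kcal/mol: twice as much or more; these numbers leave aside how near the continuum model comes to the truth. For this pair the gap's move is 0.1 kcal/mol: within the 0.7 kcal/mol that covers eight cases of ten; and the order stands: the lower barrier is the methoxy member's in the gas phase and in the conductor-like model of acetonitrile.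

How often such an estimate holds was counted on some computed cases of the class; for further cases it may hold less often.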